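Bonds to make and break, read off the drawing `FC(F)(F)/[CH:3]=[CH:1]/[O:8][CH2:4][C:9]#[CH:6]>>FC(F)(F)[C@H:3]([CH:6]=[C:9]=[CH2:4])[CH:1]=[O:8]`: C3-C6 has to be made and O8-C4 has to be broken. As drawn, from left to right, this step is a propargyl Claisen-type [3,3]-sigmatropic rearrangement to an allene. The starting material is an ether with two different carbon arms on O8. One arm is a vinyl unit: C1 is bonded to O8 and carries one hydrogen, C1 is double-bonded to C3, and C3 carries one hydrogen and the trifluoromethyl group. As drawn, the trifluoromethyl group and O8 stand trans across that double bond. The other arm is a propargyl unit: C4 is a methylene bonded to O8, C4 is joined to C9, and C9 is triple-bonded to C6, a terminal alkyne carbon with one hydrogen. C3 and C6, the two atoms that have to meet, are the outer ends of these arms, and the chain between them runs C3, C1, O8, C4, C9, C6. At the saddle point these reacting atoms form a ring of six atoms. Four other bonds change order. C1-O8 rises to a double bond, C3-C1 drops to a single bond, C4-C9 rises to a double bond, and C9-C6 drops to a double bond. What is new in the product `[CH2:4]=[C:9]=[CH:6][C@H:3]([CH:1]=[O:8])C(F)(F)F` is an aldehyde at C1 and an allene running C6, C9, C4, with C4 as its methylene end. Both groups hang on C3, which still bears its hydrogen and its trifluoromethyl group and is drawn as a stereocentre. Electronic energies in the gas phase, barriers from the reactant at its lowest located minimum; both levels on geometries from B3LYP-D3(BJ)/def2-SVP. From B3LYP-D3(BJ)/def2-SVP to ωB97M-V/def2-TZVP this step's barrier goes from 28.1 kcal/mol to 33.0 kcal/mol: by +4.9 kcal/mol. Over 112 steps of the class, computed alike, that change has a median of +4.7 kcal/mol; its middle eight tenths run from +4.0 kcal/mol to +6.5 kcal/mol: this step lies inside that span. For a next step of this class computed alike: add the class's median to the barrier at B3LYP-D3(BJ)/def2-SVP and allow for 1.8 kcal/mol: in eight of ten or more of these steps the sum lay that near the barrier at ωB97M-V/def2-TZVP. This step's own sum, 32.8 kcal/mol, misses its barrier at ωB97M-V/def2-TZVP by 0.2 kcal/mol: within the allowance; with nothing added the two barriers lie 4.9 kcal/mol apart; this step is one of the 112 steps counted.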